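The diene `[CH2:8]=[CH:3]/[CH:4]=[CH:7]/Br` carries a bromine atom on C7, one end of its four-carbon chain, while the other end, C8, is a plain methylene group. The partner `O=C1[CH:5]=[CH:9]CO1` is a five-membered lactone ring. Its double bond C5-C9 has the carbonyl carbon next to C5 and the ring methylene group next to C9.

Which bonds must change? C8-C5 forms and C7-C9 forms, giving `O=C1OC[C@H:9]2[C@H:7](Br)[CH:4]=[CH:3][CH2:8][C@@H:5]12`. C8-C3, C4-C7 and C5-C9 each drop to a single bond, and C3-C4 rises to a double bond. At the transition state the reacting atoms form a ring of six atoms, in the exo arrangement.

How high is the saddle point? A convention comes before any answer: energies are given in electronic energy at ωB97M-V/def2-TZVP//B3LYP-D3(BJ)/def2-SVP in the gas phase, unless something else is named, and a barrier is counted from the separated molecules. On these terms the calculation finds a 20.0 kcal/mol barrier in electronic energy above the separated molecules at ωB97M-V/def2-TZVP//B3LYP-D3(BJ)/def2-SVP in the gas phase.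

What does zero-point energy do to this figure? With it included, the same saddle point stands at a 21.9 kcal/mol barrier in electronic energy with zero-point energy above the separated molecules at ωB97M-V/def2-TZVP//B3LYP-D3(BJ)/def2-SVP in the gas phase. The enthalpy count comes out as a 21.0 kcal/mol barrier in enthalpy above the separated molecules at ωB97M-V/def2-TZVP//B3LYP-D3(BJ)/def2-SVP in the gas phase.

What is the free-energy value? The computed result is a 35.2 kcal/mol barrier in free energy (harmonic, 1 atm) above the separated molecules at ωB97M-V/def2-TZVP//B3LYP-D3(BJ)/def2-SVP in the gas phase. With the low modes handled after Grimme, the climb becomes a 35.7 kcal/mol barrier in free energy (low modes after Grimme, 1 atm) above the separated molecules at ωB97M-V/def2-TZVP//B3LYP-D3(BJ)/def2-SVP in the gas phase.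

Which standard state is meant? The standard state of a free energy for dissolved species is a fixed reference concentration of every species, in place of the reference pressure used for a gas. For that state the harmonic treatment yields a 33.3 kcal/mol barrier in free energy (harmonic, 1 M) above the separated molecules at ωB97M-V/def2-TZVP//B3LYP-D3(BJ)/def2-SVP in the gas phase.

From where else can the count start? The two molecules form a complex on the way to the saddle point, and that complex is a zero of its own. Counted from there, the optimised structures give a 23.8 kcal/mol barrier in electronic energy above the complex of the two partners at ωB97M-V/def2-TZVP//B3LYP-D3(BJ)/def2-SVP in the gas phase. The free energy from the same zero is a 27.9 kcal/mol barrier in free energy (harmonic, 1 atm) above the complex of the two partners at ωB97M-V/def2-TZVP//B3LYP-D3(BJ)/def2-SVP in the gas phase.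

How far apart do the two zeros lie at the level of the geometries? There, counted from the complex of the two partners the barrier in electronic energy at B3LYP-D3(BJ)/def2-SVP in the gas phase is 5.9 kcal/mol higher than counted from the separated molecules. The depth of the complex is no sharp number here: in a double-zeta basis close partners borrow each other's basis functions, and that lowers both the complex and the transition state by a few kcal/mol against the separated molecules.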